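`[NH:1]=[CH2:4].C=[CH:8][CH:2](N)[OH:3]`

On C2 of the drawn reactant stand an amino group, a hydroxyl group and a vinyl group, and the partner is an imine with a methylene end: `[NH:1]=[CH2:4].C=[CH:8][CH:2](N)[OH:3]>>C=[CH:8][CH2:4][NH2:1].N[CH:2]=[O:3]`. A carbon-carbon bond forms, a hydrogen-nitrogen bond forms, a carbon-carbon bond breaks, a hydrogen-oxygen bond breaks, a carbon-oxygen single bond becomes a double bond and a carbon-nitrogen double bond becomes a single bond: this pattern the step shares with the other members of its class, steps that start from two molecules, all from a public data set, all recomputed at one level. Of a structure only the changing bonds, and which of them have an atom in common, decide on membership; 10 non-hydrogen atoms is the largest member's size. The imine `[CH2:4]=[NH:1]` carries one hydrogen on N1 and two on C4, with no further substituent on either atom. The second molecule, `C=[CH:8][CH:2](N)[OH:3]`, is an allylic alcohol and also a hemiaminal: C2 bears one hydrogen, the amino group, O3 and the vinyl carbon C8. O3 carries H3, and C8 carries one hydrogen and a double bond to a terminal methylene. Neither molecule carries a formal charge. C4-C8 forms and joins the vinyl carbon to the methylene end of the imine. C8-C2 breaks, which parts the vinyl group from the carbon bearing oxygen and nitrogen. H3-O3 breaks and N1-H3 forms, which hands the hydroxyl hydrogen to the imine nitrogen. C2-O3 rises to a double bond, and C4-N1 drops to a single bond. At the saddle point C4, C8, C2, O3, H3 and N1 form a ring of six atoms. New in allylamine `C=[CH:8][CH2:4][NH2:1]` is a methylene carbon C4 that bears the vinyl group and an amino nitrogen N1; new in formamide `N[CH:2]=[O:3]` is the carbonyl group on C2, which bears the amino group and one hydrogen. One level throughout, B3LYP-D3(BJ)/def2-SVP, geometries and harmonic frequencies included; 298.15 K, ideal gases at 1 atm each; in this class two molecules meet at the saddle point; each barrier is taken from the separated molecules. From electronic to Gibbs free energy a barrier adds three changes: zero-point energy, thermal enthalpy, and entropy times minus the temperature. +10.6 kcal/mol: that is the correction of this step, whose barrier is 36.8 kcal/mol in electronic energy and 47.4 kcal/mol in free energy. Two molecules become one unit at the saddle point, so free motion turns into vibration: the entropy term alone comes to +12.8 kcal/mol. Four in five of 129 counted steps of the class show a correction from +9.9 kcal/mol to +12.4 kcal/mol, median +11.1 kcal/mol; this step's correction lies inside that range. With 11.1 kcal/mol added, the electronic barrier met the barrier in free energy within 1.3 kcal/mol in at least four of five counted steps; the same serves for a further step of the class. For this step the sum is 47.9 kcal/mol, the computed barrier 47.4 kcal/mol: a gap of 0.5 kcal/mol, inside the margin.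

How often such an estimate holds was counted on some computed cases of the class; for further cases it may hold less often.

This step's electronic barrier is better taken from ωB97M-V/def2-TZVP, which on the same geometries gives 48.7 kcal/mol.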